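We have the structures on the board: `Clc1ccc(C[C@H]2CC[C@](Cc3cc(-c4cn[nH]c4)on3)([OH:6])CC2)cc1.CN(C)c1cc[n+:7]([C:9](C)=O)cc1.CC(=O)[O-:3]>>C[C:9](=O)[O:6][C@]1(Cc2cc(-c3cn[nH]c3)on2)CC[C@@H](Cc2ccc(Cl)cc2)CC1.CC(=O)[OH:3].CN(C)c1cc[n:7]cc1`. The substrate has a six-membered carbon ring. One ring carbon carries a chlorophenylmethyl group. Another ring carbon bears no hydrogen; it holds the hydroxyl group, O6 with H6, and a methylene arm out to a five-membered ring containing nitrogen and oxygen. In the acetyl dimethylaminopyridinium, the acetyl carbon C9 is bonded to the ring nitrogen N7, which carries the formal positive charge. The acetate carries the negative charge, and O3 is one of its two oxygens. On the right of the board, O6 is bonded to C9 and the former H6 is bonded to O3, and N7 is a neutral pyridine nitrogen with no bond to C9.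

In kind, the step is an acyl transfer from an acyl pyridinium ion to an alcohol, with a carboxylate taking the proton.

The forecaster saw the drawings, the bonds that change, the method and what was asked, and no number. The forecaster expected a tight ion pair in the gas phase, with acetate close to the hydroxyl group and to the positively charged ring. The forecaster reasoned that this electrostatic stabilisation would persist at the transition state. Charge should be only partly neutralised there, so the barrier should reflect mainly reorganisation. The substituted carbon bearing O6 should raise the barrier somewhat. Against that, the forecaster judged the acyl cation to be very electrophilic and the departing aminopyridine to be a good leaving group. The forecaster concluded that these effects should set the barrier.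

The forecaster reasoned that near the saddle point the proton should sit mostly on acetate, because O6 would attack the cation as an alkoxide-like centre. The forecaster inferred its length for H6-O3 at the transition state from this. The forecaster thought C9-N7 long and weak in the acyl pyridinium ion. It expected this bond to stretch further as C9 pyramidalised, with departure of the pyridine completed past the saddle point.

Let us turn to the calculation.

The neural network potential OrbMol v2 yielded the energies and geometries. The potential approximates ωB97M-V/def2-TZVPD. A small network trained on similar steps at the potential's target DFT level corrected each electronic energy.

Gas-phase electronic energy is meant, counted from the path's first minimum; at the reactant end the molecules lie together as one complex.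

For the height of this step we note a barrier of 12.0 kcal/mol. The blind guess of 13.0 kcal/mol for the barrier turned out 1.0 kcal/mol too high. Across the whole step we write down a -13.9 kcal/mol reaction energy, from the first minimum to the last, the products staying together as one complex. The barrier is counted from a single arrangement and conformer of the partners, and a lower one is not ruled out.

The Wiberg bond orders were computed with GFN2-xTB.

Take the bond forming at the acyl carbon. We write O6-C9 at 1.93 Å at the saddle, with O6-C9 with a bond order of 0.37. On the right of the board goes O6-C9 at 1.35 Å at the path's end.

The proton comes next. For the hydroxyl group we write O6-H6 at 1.00 Å at the path's start. Beside it goes O6-H6 at 1.29 Å in the transition structure, with O6-H6 with a bond order of 0.30. The acetate oxygen shows H6-O3 with a bond order of 0.52 and H6-O3 at 1.14 Å at the saddle point. The forecast of 1.12 Å for H6-O3 lay 0.02 Å too short. On the right of the board we have H6-O3 measuring 0.97 Å at the path's product end.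

That leaves the bond to the pyridine nitrogen. We write C9-N7 at 1.46 Å in the path's first minimum. Beside it go C9-N7 with a bond order of 0.82 in the transition structure and C9-N7 at 1.53 Å at the saddle. The forecast of 1.70 Å for C9-N7 lay 0.17 Å too long. Zero-point energy is not part of the electronic energies, while a hydrogen moves in this step. The path ends with the pyridine off the carbon, and a shallow adduct in between cannot be ruled out at the reference level.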